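Let us start with what is drawn on the board. One partner is `C=C1C[N:8](N)/[C:9]1=[N:7]\[H]`, a four-membered ring. In it N8 carries an amino group and is bonded to C9. C9 bears an exocyclic imine, whose nitrogen N7 carries H7. Next to C9 in the ring sits a carbon with an exocyclic methylene group, and a ring methylene links that carbon back to N8. The other partner is plain ethylene, `[CH2:2]=[CH2:3]`, with nothing but hydrogens on C2 and C3. The product is `C=C(C[N:8](N)[CH2:3][CH3:2])[C:9]#[N:7]`, an open chain with an ethyl group on N8 and a cyano group at C9.

Reading the two sides against each other, we get the list of changes. C3-N8 forms and C2-H7 forms. N7-H7 breaks and N8-C9 breaks, which opens the ring. C9-N7 goes from the imine double bond to the triple bond of the cyano group, and C3-C2 drops to a single bond. At the transition state the reacting atoms form a ring of six atoms.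

What would one say from the structures alone? The forecaster reasoned that three electron pairs reorganise at once around that six-membered array, so it expected a single transition state and no intermediate. The forecaster thought the opening of the small ring and the appearance of the cyano group would make the product side much lower in energy, so the transition state should not lie late. It reasoned further that ethylene is an unactivated partner and that much reorganisation would have to be paid for before the nitrile appears, so the guessed position was central. The barrier was expected to be raised by the poor ene partner and by moving H7 onto an unpolarised carbon, but the forecaster thought ring opening and the lone pair on N8 should keep it down. Within the hydrogen transfer, the forecaster expected N7-H7 to lengthen before C2-H7 forms, because it judged N7-H7 the weaker and more polarised bond and pictured the developing nitrile pushing H7 off.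

Now we walk along the computed path. Two conventions before any number goes on the board: unless something else is named, an energy here is an electronic energy at B3LYP-D3(BJ)/def2-SVP in the gas phase, and a barrier is counted from the complex of the two partners, and the bond orders are of Wiberg's kind, in the IAO basis.

We begin at the reactant end and look at how close ethylene stands to N8 and to H7, with the four-membered ring still closed: 1% into the stretch of the path in which the bonds change, the electronic energy at B3LYP-D3(BJ)/def2-SVP in the gas phase stands at 21.8 kcal/mol above the complex of the two partners; C2-H7 is 2.33 Å long (bond order 0.01), C3-N8 is 2.17 Å long (0.13), N7-H7 is 1.02 Å long (0.89), N8-C9 is 1.41 Å long (1.05).

Where does the top of the path lie? In the calculation, the transition state comes at 44% of the stretch of the path in which the bonds change. There we find a barrier in electronic energy above the complex of the two partners at B3LYP-D3(BJ)/def2-SVP in the gas phase that comes to 50.1 kcal/mol. Beside it we write the second level, which yields a barrier in electronic energy above the complex of the two partners at ωB97M-V/def2-TZVP//B3LYP-D3(BJ)/def2-SVP in the gas phase that comes to 53.8 kcal/mol. Against that height, the blind forecast of 32.0 kcal/mol for the barrier in electronic energy above the complex of the two partners at B3LYP-D3(BJ)/def2-SVP in the gas phase was 18.1 kcal/mol too low. The blind forecast that the transition state would be central holds: judged by how far the bond changes have come, the transition state is central.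

Do the four bonds move as one? For the two bonds at the ring nitrogen, along the path N8-C9 lags behind C3-N8. Turning to the hydrogen: the blind forecast that N7-H7 would change before C2-H7 along the path does not hold: along the path N7-H7 and C2-H7 change together.

Next we go to the product end and look at the ethyl group on N8, at the distance between N8 and C9, and at how far H7 stands from N7: 96% into the stretch of the path in which the bonds change, the electronic energy at B3LYP-D3(BJ)/def2-SVP in the gas phase stands at 1.8 kcal/mol below the complex of the two partners; C2-H7 is 1.09 Å long (bond order 0.92), C3-N8 is 1.46 Å long (0.99), N7-H7 is 1.99 Å long (0.03), N8-C9 is 2.06 Å long (0.16).

As to the overall shape of the profile, the blind forecast that the path would run in one stage holds: the path has a single stage.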